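Which bonds change when this lactone loses carbon dioxide, and how high is the barrier for that step?

Start with the drawing: `CC(=O)c1ccc([C@:8]2(C(F)(F)F)[CH2:1][C:2](=O)[O:4]2)cc1>>CC(=O)c1ccc([C:8](C(F)(F)F)=[CH2:1])cc1.O=[C:2]=[O:4]`.

The step drawn here, read from left to right, is a loss of carbon dioxide from a beta-lactone ([2+2] cycloreversion to an alkene).

The reactant is a lactone whose ring has four atoms. C8 carries a trifluoromethyl group and a benzene ring, and that benzene ring bears an acetyl group para to C8. C8 is also the stereocentre of the reactant, with its configuration drawn. Beside it in the lactone ring stands C1, a methylene carbon with two hydrogens and no other substituent. C2 is the carbonyl carbon of the lactone, bonded to C1 and to an exocyclic oxygen. O4 is the ring oxygen, and it links C2 to C8.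

Now the changes. Two bonds break, C1-C2 and C8-O4, and these two lie opposite each other in the ring. The other two ring bonds, C1-C8 and O4-C2, are single as drawn in the lactone. C1-C8 rises to a double bond, and this is the carbon-carbon double bond of the alkene product, with C1 as its methylene end. The alkene has no stereocentre. O4-C2 rises to a double bond as well, and C2 leaves with O4 and the former carbonyl oxygen as carbon dioxide.

Each barrier stands above the reactant at its lowest located minimum; the geometries are those optimised in the gas phase, and a solvent model enters by single-point energies on them; the barriers told here are electronic energies, all at B3LYP-D3(BJ)/def2-SVP.

In the gas phase this step's barrier is 38.5 kcal/mol; in a conductor-like polarizable continuum model of toluene it is 36.7 kcal/mol; that makes a shift of -1.8 kcal/mol.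

Among the steps counted for the class, 172 in all, eight of ten shifts lie from -3.5 kcal/mol to -0.3 kcal/mol, around a median of -2.1 kcal/mol; this step is one of the counted; it lies within that span.

Where a further step of this class comes in, the barrier in the gas phase less 2.1 kcal/mol serves as the estimate of the one in the conductor-like model of toluene; the margin on that is 1.8 kcal/mol, the farthest that the span runs from its median; that margin is on the change of medium alone; at 1.8 kcal/mol the margin is over half of the median's 2.1 kcal/mol: the rule says which way the barrier shifts rather than how far.

This step's barrier by the rule is 38.5 kcal/mol less 2.1 kcal/mol, which is 36.4 kcal/mol; in the conductor-like model of toluene the calculation finds 36.7 kcal/mol, and that leaves 0.3 kcal/mol, inside the margin; the barrier in the gas phase, left as it is, lies 1.8 kcal/mol from the value computed in the conductor-like model of toluene. With the geometries unchanged, a better level, ωB97M-V/def2-TZVP, gives this step a gas-phase barrier of 46.6 kcal/mol.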